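The problem: the reaction is `C=[C:7]([O:6]C)[C:3](C)=[C:5](O)O>>C=[C:7]=[C:3](C)[C:5](O)(O)[O:6]C`, in which a methoxy group changes its carbon within one molecule. How high is the barrier, and what is the reaction energy?

The RGD1 data set gives the saddle point and the energies: electronic energies at B3LYP-D3/TZVP in the gas phase, each side as the set optimised it. Ours, on the set's geometries, are the bond orders (Wiberg, IAO basis) and the IAO charges, at B3LYP-D3(BJ)/def2-SVP. The set assigned the saddle point to this reaction with a trained classifier, and it reports no path followed from it at a DFT level.

Which bonds change? In the reactant `C=[C:7]([O:6]C)[C:3](C)=[C:5](O)O` the methoxy oxygen O6 is bonded to C7. In the product `C=[C:7]=[C:3](C)[C:5](O)(O)[O:6]C` it is bonded to C5, which then bears three oxygen atoms. So C7-O6 breaks and C5-O6 forms. C5-C3 drops to a single bond, and C7-C3 rises to a double bond, the second of an allene.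

What kind of transition state? C7, C3, C5 and O6 make up a ring of four atoms, with O6 held between the two outer carbons.

How high should the climb be? The forecaster reasoned that such a small ring is hard to reach. It reasoned that one oxygen could not turn a lone pair toward both carbons at once. The forecaster thought that the conjugated system would have to be disrupted, so that the barrier should be high.

The calculation gives a barrier of 62.8 kcal/mol above the reactant. On the barrier: the blind forecast of 48.0 kcal/mol for the barrier came out 14.8 kcal/mol too low.

Where does the product stand? The calculation gives a reaction energy that comes to 9.6 kcal/mol. For the back reaction it gives a reverse barrier of 53.2 kcal/mol above the product.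

How long are the two carbon-oxygen contacts at the saddle point? The forecaster expected the product to lie above the reactant, since conjugation would be traded for cumulated double bonds. It reasoned that the transition state should therefore come late, so that the forming bond would be the shorter of the two.

On the forming bond: the blind forecast of 1.95 Å for C5-O6 at the transition state came out 0.15 Å too long, which counts as a hit. On the breaking bond: the forecast of 2.05 Å for C7-O6 came out 0.31 Å too long. In bond orders the calculation gives C5-O6 with a bond order of 0.49 and C7-O6 with a bond order of 0.55. The guess that the forming bond would be the shorter of the two did not hold.

In short: a barrier of 62.8 kcal/mol above the reactant at B3LYP-D3/TZVP; a reaction energy of 9.6 kcal/mol at B3LYP-D3/TZVP.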